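On the left of `C[CH2:7][CH:8](C)[NH:6][CH3:5]>>C[CH-:8][NH+:6]=[CH2:5].C[CH3:7]` stands a secondary amine, an open chain: N6 carries one hydrogen, the methyl carbon C5 and the carbon C8, and C8 carries a methyl group, one hydrogen and an ethyl group joined through its methylene carbon C7. The steps of one class all share one pattern of changing bonds between the same elements; in this step a carbon-hydrogen bond forms, a carbon-carbon bond breaks, a carbon-hydrogen bond breaks and a carbon-nitrogen single bond becomes a double bond; the members are steps that start from one molecule, taken from two public data sets and computed anew. In the steps of one class the same bonds change and the same ones share an atom; the members have at most 10 non-hydrogen atoms. The hydrogen H5 is one of the three on C5. The atoms C5, N6, C8 and C7 lie in that order along the chain. The C8-C7 bond breaks and takes the ethyl group off C8. The C5-H5 bond breaks and the C7-H5 bond forms in the same step, and the ethyl group with H5 leaves as ethane, `C[CH3:7]`. At the saddle point C7, C8, N6, C5 and H5 form a ring of five atoms. The C5-N6 bond rises to a double bond. The other product, `[CH2:5]=[NH+:6][CH-:8]C`, bears a formal positive charge on N6, which still carries its hydrogen, and a formal negative charge on C8, which carries its methyl group and one hydrogen; C5 is now a methylene end. The two barriers told here count from the minimum at the reactant end of the path; in this class one molecule passes through the saddle point; all at B3LYP-D3(BJ)/def2-SVP in the gas phase, the geometries and harmonic frequencies too. Vibrations keep half a quantum each even at absolute zero: the zero-point energy; its change on the way to the saddle point goes into the barrier. With zero-point energy the barrier of this step reads 69.1 kcal/mol, in electronic energy 74.4 kcal/mol: they differ by the correction, -5.3 kcal/mol. The class is counted over 69 steps: their median correction is -5.8 kcal/mol, and four in five of them fall between -6.5 kcal/mol and -4.4 kcal/mol; the step told here lies inside that range. An estimate for a further step of the class: its electronic barrier with 5.8 kcal/mol taken off, give or take 1.4 kcal/mol; at least four counted steps in five bear that out. On this step the rule predicts 68.6 kcal/mol, the calculation finds 69.1 kcal/mol, 0.5 kcal/mol away, inside the margin. On the same geometries the more reliable ωB97M-V/def2-TZVP gives this step an electronic barrier of 83.0 kcal/mol.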